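In `C/N=[CH:7]\[C:1](=[O:3])[NH:6]C>>[O+:3]#[C-:1].C/N=[CH:7]\[NH:6]C` the bonds to be made and broken are these: N6-C7 forms, C1-C7 breaks and N6-C1 breaks. Steps of two public data sets, computed anew, with the same pattern of forming, breaking and order-changing bonds between the same elements make up its class.

What is the reactant? It is `C/N=[CH:7]\[C:1](=[O:3])[NH:6]C`, an open-chain amide with an imine group on its carbonyl carbon. C1 is that carbonyl carbon. It is joined to three atoms: O3 by a double bond, the amide nitrogen N6 and the imine carbon C7. N6 bears one hydrogen and a methyl group. C7 bears one hydrogen and is double-bonded to the imine nitrogen, which carries the other methyl group. The molecule has no ring.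

How are the atoms of the new bond placed in the reactant? N6 and C7 are both attached to C1 and have no bond to each other. C1 is the one atom between them.

What becomes of C1? Both C1-C7 and N6-C1 are lost, and O3 is the one partner left to it. C1-O3 rises to a triple bond. The unit of C1 and O3 departs as `[C-:1]#[O+:3]`, carbon monoxide, drawn with a formal negative charge on C1 and a formal positive charge on O3.

What is new in the other product? It is `C/N=[CH:7]\[NH:6]C`, a formamidine with a methyl group on each nitrogen. The new bond is N6-C7. C7 now bears N6, and N6 keeps its hydrogen and its methyl group. The imine double bond at C7 stands as drawn in the reactant.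

Which atoms make up the ring at the saddle point? C1, C7 and N6 form a ring of three atoms there, and C1-O3 lies outside it.

Electronic energies in the gas phase, barriers from the minimum at the reactant end of the path; both levels on geometries from B3LYP-D3(BJ)/def2-SVP.

This step's barrier reads 77.6 kcal/mol at M06-2X/def2-TZVP and 78.3 kcal/mol at ωB97M-V/def2-TZVP, a move by +0.7 kcal/mol. Among the 58 steps of its class computed alike the median move is +0.1 kcal/mol; between -0.9 kcal/mol and +0.8 kcal/mol lie eight of ten: this step lies inside that span. Between M06-2X/def2-TZVP and ωB97M-V/def2-TZVP the class's median move is small, +0.1 kcal/mol: on a next step of this class computed alike it is the allowance that counts: 1.0 kcal/mol around the barrier at M06-2X/def2-TZVP with the median added, as in eight of ten or more of these steps. On this step itself 77.6 kcal/mol with the median added gives 77.7 kcal/mol, 0.6 kcal/mol from the 78.3 kcal/mol at ωB97M-V/def2-TZVP: within that allowance; taken as it is, the barrier at M06-2X/def2-TZVP misses that at ωB97M-V/def2-TZVP by 0.7 kcal/mol; this step is one of the 58 steps counted.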